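`COC(=O)C[CH2:1][C:8](=O)[N:2]=[N+:6]=[N-:9]`

What changes in this molecule, bond by bond, and how high is the barrier for it?

Begin with the groups at the reacting atoms. The carbonyl carbon C8 carries the azide group through N2, and on its other side it carries the methylene carbon C1. The reaction, with those atoms labelled, is `COC(=O)C[CH2:1][C:8](=O)[N:2]=[N+:6]=[N-:9]>>COC(=O)C[CH2:1][N:2]=[C:8]=O.[N:6]#[N:9]`. The step drawn here, read from left to right, is a Curtius rearrangement.

Now read the reactant `COC(=O)C[CH2:1][C:8](=O)[N:2]=[N+:6]=[N-:9]` along its chain. At one end stands a methyl ester group. Its carbonyl carbon is joined to an unlabelled methylene carbon, and that carbon is joined to C1, which bears two hydrogens. C1 is bonded to C8, and C8 holds its oxygen by a double bond. The azide group is an open row of three nitrogens, N2, N6 and N9. As drawn, N2 has a single bond to C8 and a double bond to N6, N6 bears a formal plus charge, and the end atom N9 bears a formal minus charge and a double bond to N6.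

Two bonds break in this step: C1-C8 breaks, which takes the chain off the carbonyl carbon, and N2-N6 breaks, which cuts the azide row between those two nitrogens. One new bond forms in the same step, C1-N2, and it puts the chain on the nitrogen. No bond of the methyl ester group changes, and the two hydrogens stay on C1.

One molecule gives two. In `COC(=O)C[CH2:1][N:2]=[C:8]=O` the new feature is an isocyanate group at the end of the chain: C1 now bears N2, C8-N2 rises to a double bond, and C8 keeps its oxygen. N6 and N9 form `[N:6]#[N:9]`, where N6-N9 rises to a triple bond and neither atom bears a formal charge.

Counted from the reactant at its lowest located minimum; in this class one molecule passes through the saddle point; all at B3LYP-D3(BJ)/def2-SVP, geometries and harmonic frequencies too, as an ideal gas at 298.15 K and 1 atm. Added here are the changes in zero-point energy and thermal enthalpy and the entropy term, which is minus the temperature times the change in entropy. This reaction's barrier: 38.0 kcal/mol in electronic energy, 34.8 kcal/mol in free energy; the correction is -3.2 kcal/mol. One molecule keeps its translation and nearly all its rotation: the entropy term alone comes to -0.8 kcal/mol. Over 220 counted reactions of the class: a median of -3.6 kcal/mol, -4.9 kcal/mol to -3.1 kcal/mol for four in five; here it lies inside that range. Among these reactions a correction of -3.6 kcal/mol brought the electronic barrier to the one in free energy, within a margin of 1.3 kcal/mol, in at least four cases in five. What the median correction gives here, 34.4 kcal/mol, misses the computed 34.8 kcal/mol by 0.4 kcal/mol: inside the margin. On the same geometries the more reliable ωB97M-V/def2-TZVP gives this step an electronic barrier of 29.7 kcal/mol.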